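A chemist forecasting this step blind has the drawn structures and the list of bonds that change, and has no energy, distance or bond order from any calculation. The step as drawn is `C[C@H]1C[C@:2]2(C)[N:9]=[CH:3][C@H:7]1[N:4]=[N:1]2>>C[C@H]1C[C:2](C)=[N:9][CH:3]=[CH:7]1.[N:4]#[N:1]`. As drawn, from left to right, this step is a retro-Diels-Alder loss of dinitrogen from the bicyclic adduct of an azine and an alkene.

Start with what the drawing gives. C2 and C7 are the bridgeheads. C2 carries a methyl group and is bonded to N1, N9 and a methylene carbon. C7 carries a hydrogen and is bonded to N4, C3 and the ring carbon that bears the other methyl group. Three bridges span the two bridgeheads: the azo bridge of N1 and N4, the imine bridge of N9 and C3, and a saturated two-carbon bridge. C2-N1 breaks and N4-C7 breaks, so N1 and N4 leave as dinitrogen. C2-N9 rises to a double bond, C7-C3 rises to a double bond, N1-N4 rises to a triple bond, and C3-N9 drops to a single bond. What remains is a six-membered ring that carries both methyl groups.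

The forecaster reasoned that dinitrogen and the new ring would be far more stable than the bicyclic azo compound. It concluded that the step should give off a great deal of energy. The forecaster inferred that the transition state should therefore be an early one, with the two breaking bonds stretched and the new double bonds only partly formed. The forecaster guessed a figure for the barrier from the same reasoning. The forecaster thought the two bonds should break slightly out of step. The forecaster reasoned that stretching C2-N1 would let C2 take on imine character and some positive charge, and that the methyl group and the lone pair on N9 would both steady it. C7 was thought to have less of that support, so N4-C7 should trail a little. The forecaster expected C2-N1 to be noticeably longer than N4-C7 at the saddle point.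

Now the calculation takes over, beginning with the energies, and unless something else is named, an energy here is an electronic energy at ωB97M-V/def2-TZVP on geometries from B3LYP-D3(BJ)/def2-SVP in the gas phase, and a barrier is counted from the minimum at the reactant end of the path. Across the whole step the calculation has a reaction energy in electronic energy between the minima at the two ends of the path at ωB97M-V/def2-TZVP//B3LYP-D3(BJ)/def2-SVP in the gas phase that comes to -36.4 kcal/mol. The path runs in one stage, through a saddle point with a single imaginary frequency of 502i cm-1.

How high is that saddle point? Keeping the structures of the saddle point and of the minima on both sides as B3LYP-D3(BJ)/def2-SVP gave them, the barrier in electronic energy above the minimum at the reactant end of the path in the gas phase is 7.5 kcal/mol at B3LYP-D3(BJ)/def2-SVP, 10.0 kcal/mol at M06-2X/6-311+G(d,p), 11.6 kcal/mol at ωB97X-D/6-311+G(d,p), 12.5 kcal/mol at ωB97X-D/def2-SVP and 11.2 kcal/mol at ωB97M-V/def2-TZVP. The blind forecast of 27.0 kcal/mol for the barrier in electronic energy above the minimum at the reactant end of the path at ωB97M-V/def2-TZVP//B3LYP-D3(BJ)/def2-SVP in the gas phase was 15.8 kcal/mol too high.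

Next come the two bonds that break. The reactant end has a C2-N1 distance of 1.52 Å at the reactant end of the path, and the saddle point has a C2-N1 distance of 1.82 Å at the transition state. The forecast of 2.15 Å for C2-N1 was 0.33 Å too long. The other breaking bond starts from an N4-C7 distance of 1.51 Å at the reactant end of the path and reaches an N4-C7 distance of 1.83 Å at the transition state. The forecast of 1.98 Å for N4-C7 was 0.15 Å too long, which counts as a hit. Side by side, C2-N1 at the transition state, 1.82 Å, and N4-C7, 1.83 Å, are about the same.

How far have the bonds moved by the saddle point? The charges are IAO charges and the bond orders are of Wiberg's kind, in the IAO basis, at B3LYP-D3(BJ)/def2-SVP. The two breaking bonds stand at a bond order of 0.56 for C2-N1 at the transition state and a bond order of 0.57 for N4-C7. Around the ring the optimised structure has a bond order of 1.25 for C2-N9, a bond order of 1.25 for C7-C3 and a bond order of 1.58 for C3-N9. The departing nitrogen pair has a bond order of 2.33 for N1-N4. Along the path C2-N1 and N4-C7 change together. Of the stretching of the two breaking bonds in the imaginary mode, C2-N1 makes up 45%. The two breaking bonds have made 39% of their change in bond order on average at the transition state. The blind forecast that the transition state would be early holds: this is an early transition state.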